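`CC(=O)[N-:4]/[N+:3](C)=[N:6]/C.C[C:1]#[C:2]c1ncco1`

The question: what does exchanging the ethyl group on C2 of the alkyne for an oxazol-2-yl group do to the barrier of this ring closure and to its transition state?

The dipole `CC(=O)[N-:4]/[N+:3](C)=[N:6]/C` is the same in both reactions. N4 carries the acetyl group and the formal negative charge, N3 carries a methyl group and the formal positive charge, and N6 carries the other methyl group. The oxazol-2-yl alkyne is `C[C:1]#[C:2]c1ncco1`, and the ethyl alkyne is `CC[C:2]#[C:1]C`. In each of them C1 bears a methyl group and C2 bears the group that varies. The oxazol-2-yl group is attached through the ring carbon that stands between the ring's nitrogen and oxygen. The reaction of that member is `CC(=O)[N-:4]/[N+:3](C)=[N:6]/C.C[C:1]#[C:2]c1ncco1>>CC(=O)[N:4]1[N:3](C)[N:6](C)[C:2](c2ncco2)=[C:1]1C`, and the ethyl member ends at `CC[C:2]1=[C:1](C)[N:4](C(C)=O)[N:3](C)[N:6]1C`. Two bonds form, N6-C2 and N4-C1, so a five-membered ring closes through N4, N3, N6, C2 and C1. The drawn product has single bonds from N3 to N4 and to N6, and a double bond between C1 and C2. The change sits directly on C2, an atom that gains a bond.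

From the structures alone, the forecaster reasoned that N4 should attack C1 as the negative end of the dipole. It reasoned that the alkyne would have to accept electron density. The forecaster judged that two alkyl groups would raise the empty orbital of the triple bond and would offer no way to delocalize the charge on C2. The forecaster thought the electron-poor oxazol-2-yl ring would lower that orbital and would spread the charge into the ring. The forecaster concluded that the oxazol-2-yl member should have the lower barrier by a clear gap.

Unless something else is named, barriers are counted from the complex of the two partners and given in electronic energy, in the gas phase, at ωB97M-V/def2-TZVP//B3LYP-D3(BJ)/def2-SVP. The blind forecast that the oxazol-2-yl member would have the lower barrier does not hold: the barrier in electronic energy above the complex of the two partners at ωB97M-V/def2-TZVP//B3LYP-D3(BJ)/def2-SVP in the gas phase for the oxazol-2-yl member, 19.9 kcal/mol, is higher than that for the ethyl member, 18.5 kcal/mol. On the gap, the blind forecast of 4.0 kcal/mol for the gap by which the oxazol-2-yl member would lie below the other, both barriers taken in electronic energy above the complex of the two partners at ωB97M-V/def2-TZVP//B3LYP-D3(BJ)/def2-SVP in the gas phase, came out 5.4 kcal/mol too large. For the change made at C2, the barrier in electronic energy above the complex of the two partners at ωB97M-V/def2-TZVP//B3LYP-D3(BJ)/def2-SVP in the gas phase of the oxazol-2-yl member lies 1.4 kcal/mol above that of the ethyl member.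

Now the transition states. Bond orders are Wiberg bond orders in the IAO basis, at B3LYP-D3(BJ)/def2-SVP. Take N6-C2, the bond to the carbon that carries the varied group: the two members are about the same in the mean share of their change in bond order that the two forming bonds have made and the share of its change in bond order that N6-C2 has made, all at the transition state. The bond to the methyl-bearing carbon is N4-C1, and the share of its change in bond order that N4-C1 has made at the transition state of the oxazol-2-yl member, 34%, is larger than that at the transition state of the ethyl member, 28%. N6-C2 and N4-C1 are about equally far along at the transition state of the ethyl member. Now the evenness of the two forming bonds: the synchronicity at the transition state of the oxazol-2-yl member, 0.87, is smaller than that at the transition state of the ethyl member, 0.96. The transition state is early in both members.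

At the end of the step, with the ring closed, the reaction energy in electronic energy between the minima at the two ends of the path at ωB97M-V/def2-TZVP//B3LYP-D3(BJ)/def2-SVP in the gas phase for the oxazol-2-yl member, -48.3 kcal/mol, is higher than that for the ethyl member, -49.7 kcal/mol.

The ethyl member also shows a barrier of 15.1 kcal/mol in electronic energy above the complex of the two partners at B3LYP-D3(BJ)/def2-SVP in the gas phase for the ethyl member. The oxazol-2-yl member shows a barrier of 18.4 kcal/mol in electronic energy above the complex of the two partners at B3LYP-D3(BJ)/def2-SVP in the gas phase for the oxazol-2-yl member.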